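`C=C[N:9](N)[O:1][CH2:2]C`

Look at the reacting atoms and you see a vinyl group and an amino group on N9, and a methyl group on C2: `C=C[N:9](N)[O:1][CH2:2]C>>C=C[N+:9](N)([O-:1])[CH2:2]C`. The bonds that change in this step: a carbon-nitrogen bond forms and a carbon-oxygen bond breaks; the members of its class, steps that start from one molecule, drawn from two public data sets and recomputed here, share this pattern. For the class it counts which bonds change and which of them share an atom, nothing else in the molecule; no member has more than 10 non-hydrogen atoms. What is the reactant, `C=C[N:9](N)[O:1][CH2:2]C`? It is an open chain with no formal charge, in which O1 links N9 to the methylene carbon C2. The double bond of the vinyl group stands directly on N9, and the amino nitrogen gives N9 a nitrogen neighbour. Where does that place the reacting atoms? N9, O1 and C2 stand in a row with O1 in the middle, so the carbon passes between two atoms that are bonded to each other. Which atom do the two changing bonds share? It is C2. C2-O1 breaks and C2-N9 forms, and the methylene carbon carries its methyl group with it from O1 to N9. What is new in the product, `C=C[N+:9](N)([O-:1])[CH2:2]C`? N9 now bears an ethyl group beside the vinyl and amino groups and O1, and it has a formal positive charge; O1, bonded to N9 alone, bears a formal negative charge. On geometries from B3LYP-D3(BJ)/def2-SVP throughout: electronic energies in the gas phase, with barriers from the minimum at the reactant end of the path. From M06-2X/def2-TZVP to ωB97M-V/def2-TZVP this step's barrier goes from 76.7 kcal/mol to 74.6 kcal/mol: by -2.1 kcal/mol. That move has a median of -2.3 kcal/mol in its class (120 steps computed alike) and runs from -3.1 kcal/mol to -0.2 kcal/mol in eight of ten: this step lies inside that span. What carries over to a next step computed alike is the barrier at M06-2X/def2-TZVP plus the class's median, with an allowance of 2.1 kcal/mol, as an estimate of the barrier at ωB97M-V/def2-TZVP: the sum lay that near in eight of ten or more of the steps counted. This step's own barriers, 76.7 kcal/mol at M06-2X/def2-TZVP and 74.6 kcal/mol at ωB97M-V/def2-TZVP, differ by 2.1 kcal/mol; the class's median added gives a sum of 74.4 kcal/mol, 0.2 kcal/mol away: within the allowance. This step is itself among the 120 steps counted.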